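Which bonds have to be made and which broken in `CC(C)(c1ccc(F)cc1)[C:4]#[CH:1].Cl[B:5](Cl)[Cl:7]>>CC(C)(c1ccc(F)cc1)/[C:4](=[CH:1]/[B:5](Cl)Cl)[Cl:7]`?

Two bonds have to be made, C1-B5 and C4-Cl7, and one has to be broken, B5-Cl7. As drawn, from left to right, this step is a haloboration of an alkyne, boron and the halogen adding to one side over four centres.

On the left stand two molecules. The first, `[CH:1]#[C:4]C(C)(C)c1ccc(F)cc1`, is a terminal alkyne: C1 is its end carbon and C4 its inner carbon. The substituent on C4 is a tertiary alkyl group, a quaternary carbon with two methyl groups and a benzene ring that has a fluorine para to that carbon. The second, `Cl[B:5](Cl)[Cl:7]`, is boron trichloride, in which B5 holds three chlorine atoms, Cl7 among them.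

On the right stands one molecule, `CC(C)(/[C:4]([Cl:7])=[CH:1]/[B:5](Cl)Cl)c1ccc(F)cc1`, an alkenyl dichloroborane with a chlorine on the alkene. C1-C4, a triple bond on the left, is a double bond on the right. C1 carries boron as a dichloroboryl group, with its hydrogen beside it, and C4 carries Cl7 beside the tertiary alkyl group. The double bond is drawn with a fixed geometry: B5 and Cl7 stand cis across C1-C4, and the dichloroboryl group stands trans to the tertiary alkyl group. B5 is bonded to three atoms on the right as well, two chlorines and C1. No atom carries a formal charge on either side.

Both reaction energies are differences between the separate, relaxed molecules of the two sides, product side less reactant side; the class is one in which two molecules become one; geometries, harmonic frequencies and energies are all computed at B3LYP-D3(BJ)/def2-SVP in the gas phase; free energies are for ideal gases at 298.15 K, each species at 1 atm; the entropy term of a correction is minus that temperature times the change of entropy, so a loss of entropy gives it a plus sign. The correction of this step is +14.4 kcal/mol: its reaction energy is -23.8 kcal/mol in electronic energy and -9.4 kcal/mol in free energy. By itself the entropy term is +11.8 kcal/mol: of two molecules' translation and rotation only one molecule's is left in the product; the rest of the correction, +2.6 kcal/mol, is zero-point energy and thermal enthalpy. Taking every class together, over 30,148 computed steps in which two molecules become one, none larger than 28 non-hydrogen atoms, the corrections centre on a median of +18.1 kcal/mol, with four in five between +16.0 kcal/mol and +19.8 kcal/mol; for a similar step of a class not counted here the rule by the count of molecules says: add 18.1 kcal/mol to its electronic reaction energy; margin 2.1 kcal/mol. That count is mostly of cycloadditions, though, and a whole class of any kind can lie outside its margin, often at about 15 kcal/mol. Among 87 counted steps of this class the median correction is +13.9 kcal/mol; +12.8 kcal/mol to +15.1 kcal/mol holds four in five; this step's own correction lies inside that range. The class's own rule puts the reaction energy in free energy of a further step of the class at its electronic reaction energy plus 13.9 kcal/mol, margin 1.2 kcal/mol, that range's farthest reach from its median, which covers at least four in five of the counted steps; both margins are on the correction between the two kinds of energy, neither on the level's own error. For this step the count of molecules alone leads to -5.7 kcal/mol, the calculation to -9.4 kcal/mol: a gap of 3.7 kcal/mol, outside the count's margin of 2.1 kcal/mol. Worked with the class's median, -23.8 kcal/mol plus 13.9 kcal/mol comes to -9.9 kcal/mol, which lies 0.5 kcal/mol from the computed -9.4 kcal/mol, inside the class's margin of 1.2 kcal/mol; of the two the class's rule lands nearer.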